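Student: How does this four-membered ring come open, and how high is the barrier?

Tutor: The drawing will carry us a good part of the way, so let us read it slowly. Here is the step: `C[Si](C)(C)O[C:3]1=[CH:9][C:2](=O)[C@H:1]1C#N>>C[Si](C)(C)O/[C:3]([CH:9]=[C:2]=O)=[CH:1]\C#N`. Take the left side. The ring has four atoms: C1, C2, C9 and C3. C1 carries a cyano group and a hydrogen. C2, its neighbour, is the carbonyl carbon. C3, the other neighbour of C1, carries the silyloxy group, a trimethylsilyl group on oxygen. C9 bears one hydrogen and lies between C3 and C2, joined to C3 by the double bond of the ring.

Now the right side. Every atom of the left side is there again. The cyano group still sits on C1, the silyloxy group still sits on C3, and the oxygen still sits on C2. The ring is gone, and an open chain stands in its place. The step drawn here, read from left to right, is an electrocyclic ring opening of a cyclobutenone to a vinylketene.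

Compare the two drawings bond by bond. C2-C1 breaks, and it is the only bond on the drawing that does. C2-C9 rises to a double bond, so C2 ends as the central carbon of the ketene, with double bonds to C9 and to its oxygen. C3-C1 rises to a double bond, and C9-C3 drops to a single bond. C1, a saturated ring carbon on the left, is a double-bond carbon on the right.

Here is what a forecaster would say from these structures alone. The forecaster pictured the whole event as one concerted torsion through a single saddle. It thought that no intermediate would lie on the way. It reasoned that the cyano group on C1 would take up the electron density emerging there as the bond lengthened. The forecaster argued that the silyloxy group on C3 should polarize the ring in the direction that favours cleavage of the bond opposite to it. The forecaster concluded that these groups should bring the barrier below that of an unsubstituted ring. It thought that the two ends would lie close in energy, and it expected a central transition state.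

Now let us test all that by walking along the path. What follows is electronic energy at B3LYP-D3(BJ)/def2-SVP in the gas phase wherever nothing else is named, with each barrier counted from the minimum at the reactant end of the path. By bond order is meant the Wiberg bond order in the IAO basis. Keep your eye on C2-C1, the bond that breaks. Inside the ring, at 51% of the stretch of the path in which the bonds change the electronic energy at B3LYP-D3(BJ)/def2-SVP in the gas phase is 14.0 kcal/mol above the minimum at the reactant end of the path, with C2-C1 at 2.07 Å (bond order 0.46).

Where does the transition state lie? The transition state comes at 61% of the stretch of the path in which the bonds change. And how high is it, which was your question? The calculation finds a barrier in electronic energy above the minimum at the reactant end of the path at B3LYP-D3(BJ)/def2-SVP in the gas phase that comes to 14.6 kcal/mol. Right beside it stands a barrier in electronic energy above the minimum at the reactant end of the path at ωB97M-V/def2-TZVP//B3LYP-D3(BJ)/def2-SVP in the gas phase that comes to 18.7 kcal/mol.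

Now the size of that barrier. The blind forecast of 24.0 kcal/mol for the barrier in electronic energy above the minimum at the reactant end of the path at B3LYP-D3(BJ)/def2-SVP in the gas phase came out 9.4 kcal/mol too high. As for its place on the path, the blind forecast that the transition state would be central holds: judged by how far the bond changes have come, the transition state is central. The forecast that the path would run in one stage holds: the path has a single stage.

Now go past the saddle point and look at the same bond once more. At 74% of the stretch of the path in which the bonds change the electronic energy at B3LYP-D3(BJ)/def2-SVP in the gas phase is 13.1 kcal/mol above the minimum at the reactant end of the path, with C2-C1 at 2.29 Å (bond order 0.22). The point at 74% of that stretch is not the path's end: its energy stands 17.0 kcal/mol above the minimum at the product end of the path. The step has a -3.9 kcal/mol reaction energy in electronic energy between the minima at the two ends of the path at B3LYP-D3(BJ)/def2-SVP in the gas phase.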